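The forecaster had the drawn structures, the bonds that change and the question in front of it, and it had no number from the calculation. The step as drawn is `[C@H]12[N:8](CCC[CH2:6][Br:9])CC[C@@H]([C@H](O)[C@H]1O[C@@]1(CC(O)=O)[C@@H]2CN[C@@H]1C(=O)O)O>>[C@@H]1(CC[N+:8]2([CH2:6]CCC2)[C@H]2[C@@H]([C@H]1O)O[C@@]1([C@H](NC[C@H]21)C(=O)O)CC(O)=O)O.[Br-:9]`. The step is a displacement of bromide by an amine of the same chain, which closes a ring. In the reactant, N8 carries a four-carbon chain with Br9 on its far carbon, C6. The product holds a new five-membered ring around a positively charged nitrogen, and bromide stands apart from it. N8-C6 forms and C6-Br9 breaks.

The forecaster reasoned that pulling the charges apart would be the main cost of the step. It thought a tertiary amine nitrogen a good attacker and bromide a good leaving group. It argued that the tether should cut the cost of bringing the two ends together. Closing a five-membered ring was expected to help as well. The forecaster judged that the branched ring carbon next to N8 should make the attack somewhat dearer. It reasoned that the hydroxyl groups, the acid groups and the secondary amine might reach toward the departing bromide. It judged that gain to be moderate, since part of that contact might exist in the reactant too. The forecaster concluded that one figure for the barrier would cover these costs and gains.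

The forecaster reasoned that charge would have to build up a good deal before the ion pair gained from its own attraction. The transition state should therefore lie late in the loss of bromide, with C6-Br9 stretched beyond its normal length. N8-C6 should be fairly developed too, with the short tether holding the nitrogen close.

The origin of both geometries and energies is a neural network potential named OrbMol v2. In what comes next, numbers mean gas-phase free energy (low modes after Grimme, 1 atm and 298 K), measured from the minimum at the start of the path, save where noted. The overall balance of the step stands at a reaction energy of -4.3 kcal/mol from one end of the path to the other, with the products together as an ion pair. The climb comes out as a barrier of 29.0 kcal/mol. The blind forecast of 22.5 kcal/mol for the barrier lay 6.5 kcal/mol too low. One initial conformer stands behind the barrier.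

Now the two bonds. For these, GFN2-xTB yielded the bond orders, of Wiberg's kind. The nitrogen side shows an N8-C6 length of 1.52 Å at the product end. The optimised structure at the top of the climb has N8-C6 at 1.98 Å at the saddle point, with an N8-C6 bond order of 0.35. The forecast of 2.05 Å for N8-C6 ended up 0.07 Å too long.

The bromine side shows C6-Br9 at 1.95 Å at the path's reactant end. The same computed structure shows C6-Br9 measuring 2.50 Å at the transition state, with a C6-Br9 bond order of 0.54. The guess of 2.55 Å for C6-Br9 ended up 0.05 Å too long. The potential was trained to match ωB97M-V/def2-TZVPD.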